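`CCOC(C)(C)[C:8]#[CH:5].C[BH:4]C`

The bonds to make are C5-B4 and C8-H4, and the bond to break is B4-H4, in this reaction as drawn: `CCOC(C)(C)[C:8]#[CH:5].C[BH:4]C>>CCOC(C)(C)/[CH:8]=[CH:5]/[B:4](C)C`. As drawn, from left to right, this step is a hydroboration of an alkyne by a free monomeric borane, boron and hydrogen adding to one side over four centres.

Two molecules stand on the left. The alkyne is a terminal one: C5 is the end carbon and carries one hydrogen of its own, and C8 is joined to a neighbouring carbon that holds two methyl groups and an ethoxy group. That neighbouring carbon carries no hydrogen, and the oxygen of the ethoxy group sits directly on it. The other molecule is dimethylborane, in which B4 has three neighbours: two methyl carbons and H4. One molecule stands on the right, an alkenylborane. In it, B4 again has three neighbours, all of them carbon: C5 and the two methyl carbons. H4 passes from B4 to C8. C5-C8 is drawn triple in the alkyne and double in the product. At one end of that double bond, C5 carries the boron and its own hydrogen; at the other, C8 carries the former H4 and the carbon with the ethoxy group. The product is drawn trans, with the boron and that carbon on opposite sides of the double bond.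

One set of geometries, optimised at B3LYP-D3(BJ)/def2-SVP, serves both levels; a reaction energy is the difference between the separate, relaxed molecules of the two sides; electronic energies in the gas phase are used throughout. At M06-2X/def2-TZVP this step's reaction energy is -49.8 kcal/mol; at ωB97M-V/def2-TZVP it is -51.7 kcal/mol; that is a shift of -1.9 kcal/mol. For this class (104 counted steps), shifts run from -2.3 kcal/mol to -1.4 kcal/mol in eight cases of ten, with a median of -1.9 kcal/mol; this step, one of those counted, lies inside that span. As to a further step of the class, the reaction energy at ωB97M-V/def2-TZVP is estimated as the one at M06-2X/def2-TZVP less 1.9 kcal/mol; 0.5 kcal/mol is the margin, that span's farthest reach from its median; such a margin covers the move from one level to the other and says nothing of the error left at the second. On this step -49.8 kcal/mol less 1.9 kcal/mol gives -51.7 kcal/mol, which is the value computed at ωB97M-V/def2-TZVP to the tenth.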